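Two bonds have to be made in `C[N-:5][N+:8]#[C:3]C(F)(F)F.C/[CH:2]=[CH:4]\[N+](=O)[O-]>>C[N:5]1[N:8]=[C:3](C(F)(F)F)[C@@H:4]([N+](=O)[O-])[C@H:2]1C`: C3-C4 and N5-C2. No bond breaks. In `C[N-:5][N+:8]#[C:3]C(F)(F)F`, N5 carries a methyl group and the formal negative charge, N8 carries the formal positive charge, and C3, joined to N8 by a triple bond, carries the trifluoromethyl group. In `C/[CH:2]=[CH:4]\[N+](=O)[O-]`, C2 and C4 share a double bond; C2 carries a methyl group and C4 the nitro group. N5 and C3 are the two ends of a three-atom chain, and C2 and C4 are the two ends of the double bond. Both new bonds join an end of the chain to an end of the double bond.

In the product `C[C@@H:2]1[C@H:4]([N+](=O)[O-])[C:3](C(F)(F)F)=[N:8][N:5]1C`, C3-N8 stands as a double bond, and C4-C2 drops to a single bond. That product holds a five-membered ring of N5, N8, C3, C4 and C2. The trifluoromethyl group and the nitro group sit on the neighbouring ring atoms C3 and C4, and the methyl group on C2 is next to the methyl group on N5.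

The step drawn here, read from left to right, is a 1,3-dipolar cycloaddition of a nitrile imine to an alkene.

What follows is electronic energy at B3LYP-D3(BJ)/def2-SVP in the gas phase, with each barrier counted from the complex of the two partners, wherever nothing else is named. The charges are IAO charges and the bond orders are of Wiberg's kind, in the IAO basis.

Take C3 and C4, and N5 and C2. What separates each pair near the start of the stretch in which the bonds change? 1% of the way along the stretch of the path in which the bonds change, the electronic energy at B3LYP-D3(BJ)/def2-SVP in the gas phase lies 3.7 kcal/mol above the complex of the two partners; C3-C4 measures 2.74 Å (bond order 0.05), N5-C2 measures 2.68 Å (0.06).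

Where along that stretch does the transition state lie? The transition state lies at 37% of the stretch of the path in which the bonds change.

How high is it? The saddle point carries a barrier of 7.5 kcal/mol at B3LYP-D3(BJ)/def2-SVP in the gas phase, in electronic energy, above the complex of the two partners. Beside it stands a barrier of 10.4 kcal/mol at ωB97M-V/def2-TZVP//B3LYP-D3(BJ)/def2-SVP in the gas phase, in electronic energy, above the complex of the two partners.

How far have the bond changes come by then? Judged by how far the bond changes have come at the transition state, 23% on average (under 40% early, over 60% late), the transition state is early; the per cent of the stretch says where it lies on the way, which is another measure.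

Which of the two new bonds, C3-C4 or N5-C2, has come further at the transition state? N5-C2 and C3-C4 are about equally far along at the transition state.

Do C3-C4 and N5-C2 change together along the path, or one after the other? Along the path N5-C2 and C3-C4 change together. The path has a single stage.

By what point has each of them made half of its change? C3-C4 has made half of its change by 56% of the stretch of the path in which the bonds change, and N5-C2 has made half of its change by 56% of that stretch.

Look at C3, C4, N5 and C2 once more, beyond the transition state. What do the two new bonds measure there? 77% of the way along the stretch of the path in which the bonds change, the electronic energy at B3LYP-D3(BJ)/def2-SVP in the gas phase lies 17.3 kcal/mol below the complex of the two partners; C3-C4 measures 1.85 Å (bond order 0.79), N5-C2 measures 1.86 Å (0.73).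

From the point at 77% of that stretch the energy has 46.1 kcal/mol yet to fall to the minimum at the product end of the path. The step has a reaction energy of -63.4 kcal/mol at B3LYP-D3(BJ)/def2-SVP in the gas phase, in electronic energy, between the minima at the two ends of the path.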